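Start with what you can read off the drawing. Take `CC[C@@:5]1(c2c(F)c(F)c(F)c(F)c2F)[CH2:8][C:4](=O)[O:1]1` and walk round its ring. C5 carries an ethyl group and a pentafluorophenyl group. Its neighbour C8 is a plain methylene with two hydrogens. C4 is the carbonyl carbon, and O1 links C4 back to C5. How many ring atoms is that? Four.

Now put the two sides of the step in front of you: `CC[C@@:5]1(c2c(F)c(F)c(F)c(F)c2F)[CH2:8][C:4](=O)[O:1]1>>CC[C:5](c1c(F)c(F)c(F)c(F)c1F)=[O:1].O=[C:4]=[CH2:8]`. What has to change? C8-C5 breaks, and O1-C4 breaks. C5-O1 rises to a double bond, and C8-C4 rises to a double bond. As drawn, from left to right, this step is a [2+2] cycloreversion of a beta-lactone to a ketene and a carbonyl compound.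

The saddle point and the minima on both sides were optimised at B3LYP-D3(BJ)/def2-SVP. Every other level you meet today is a single point on those structures. That leaves you with three questions. How high is the saddle point above the lactone? Where do the separated products lie? And how far do these numbers differ from level to level?

We need a convention for the energies before we go on. Unless something else is named, an energy here is an electronic energy at B3LYP-D3(BJ)/def2-SVP in the gas phase, and a barrier is counted from the reactant at its lowest located minimum.

So, how high is the saddle point? For this step the calculation gives a barrier of 50.5 kcal/mol in electronic energy above the reactant at its lowest located minimum at B3LYP-D3(BJ)/def2-SVP in the gas phase. And the two sides of the equation? Between them it finds a 28.8 kcal/mol reaction energy in electronic energy between the separate, relaxed molecules of the two sides at B3LYP-D3(BJ)/def2-SVP in the gas phase.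

Now hold the structures still and change the level. The first single point yields a barrier of 50.9 kcal/mol in electronic energy above the reactant at its lowest located minimum at B3LYP/6-31G(d)//B3LYP-D3(BJ)/def2-SVP in the gas phase. For the two sides of the step, the same calculation has a 23.7 kcal/mol reaction energy in electronic energy between the separate, relaxed molecules of the two sides at B3LYP/6-31G(d)//B3LYP-D3(BJ)/def2-SVP in the gas phase. How does that barrier stand against the one you started from? Set against B3LYP-D3(BJ)/def2-SVP, B3LYP/6-31G(d)//B3LYP-D3(BJ)/def2-SVP moves the barrier, counted from the reactant at its lowest located minimum, by 0.4 kcal/mol, which counts as about the same, both in electronic energy in the gas phase.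

On to the third level. Its single point on the same structures yields a barrier of 57.2 kcal/mol in electronic energy above the reactant at its lowest located minimum at ωB97X-D/def2-TZVP//B3LYP-D3(BJ)/def2-SVP in the gas phase. The two sides of the step stand apart by a 28.1 kcal/mol reaction energy in electronic energy between the separate, relaxed molecules of the two sides at ωB97X-D/def2-TZVP//B3LYP-D3(BJ)/def2-SVP in the gas phase. And this barrier, set beside your starting value? Set against B3LYP-D3(BJ)/def2-SVP, ωB97X-D/def2-TZVP//B3LYP-D3(BJ)/def2-SVP raises the barrier, counted from the reactant at its lowest located minimum, by 6.7 kcal/mol, both in electronic energy in the gas phase.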